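How does the barrier change when the 2-chlorophenyl group on this ring is swapped for a 3-furyl group?

Let us begin with what the drawing tells us, taking the 2-chlorophenyl member first: `C[C:3]1(C)[C:1](=O)[O:5][C@@H:7]1c1ccccc1Cl>>C[C:3](C)=[CH:7]c1ccccc1Cl.O=[C:1]=[O:5]`. Its partner in this pair starts from `C[C:3]1(C)[C:1](=O)[O:5][C@@H:7]1c1ccoc1`. Each molecule has a four-membered ring. Going round it, C3 carries two methyl groups, C1 is the carbonyl carbon, O5 is the ring oxygen, and C7 carries one hydrogen and the group that varies.

Now read the arrow. C3-C1 breaks and C7-O5 breaks, so carbon dioxide leaves with C1 and O5. C3-C7 rises to a double bond, and O5-C1 rises to a double bond as well. The one change we made therefore sits directly on a reacting atom: C7 loses its bond to O5, and the varied group stays on C7 in the alkene.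

Here is how a forecaster reasoned from these structures alone. The forecaster pictured positive charge building on C7 as the ring opens. It reasoned that a group able to feed electrons into C7 by conjugation should ease the opening. The forecaster expected the 3-furyl ring to donate through its oxygen lone pair and to lie flat against the forming alkene. It expected the chlorine of the 2-chlorophenyl group to pull electrons from its ring and to twist that ring out of conjugation with C7. The forecaster concluded that the 3-furyl member should have the lower barrier, and it guessed a definite size for the gap between the two.

For the energies, energies are given in electronic energy at ωB97M-V/def2-TZVP//B3LYP-D3(BJ)/def2-SVP in the gas phase, unless something else is named, and a barrier is counted from the reactant at its lowest located minimum. The blind forecast that the 3-furyl member would have the lower barrier holds: the barrier in electronic energy above the reactant at its lowest located minimum at ωB97M-V/def2-TZVP//B3LYP-D3(BJ)/def2-SVP in the gas phase for the 3-furyl member, 39.4 kcal/mol, is lower than that for the 2-chlorophenyl member, 46.6 kcal/mol. On the width of the gap, the blind forecast of 2.5 kcal/mol for the gap by which the 3-furyl member would lie below the other, both barriers taken in electronic energy above the reactant at its lowest located minimum at ωB97M-V/def2-TZVP//B3LYP-D3(BJ)/def2-SVP in the gas phase, came out 4.7 kcal/mol too small. Read from one member to the other, the barrier in electronic energy above the reactant at its lowest located minimum at ωB97M-V/def2-TZVP//B3LYP-D3(BJ)/def2-SVP in the gas phase of the 2-chlorophenyl member lies 7.2 kcal/mol above that of the 3-furyl member.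

Next we open up each transition state and ask about the bond on the changed atom, C7-O5, and then about C3-C1. The bond orders are of Wiberg's kind, in the IAO basis and the charges are IAO charges, at B3LYP-D3(BJ)/def2-SVP. C7-O5 is further along than C3-C1 at the transition state of the 3-furyl member. Turning to the other member, C7-O5 is further along than C3-C1 at the transition state of the 2-chlorophenyl member. Placing each saddle point on the path, the transition state is central in both members. Bond by bond and atom by atom, the two members are about the same in the share of its change in bond order that C3-C1 has made, the share of its change in bond order that C7-O5 has made, the charge on C3, the charge on C7, the charge on O5 and the charge on C1, all at the transition state.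

Two comparisons remain. At the end of the step, the reaction energy in electronic energy between the separate, relaxed molecules of the two sides at ωB97M-V/def2-TZVP//B3LYP-D3(BJ)/def2-SVP in the gas phase for the 3-furyl member, -9.3 kcal/mol, is lower than that for the 2-chlorophenyl member, -7.3 kcal/mol. Finally, the barrier in electronic energy above the reactant at its lowest located minimum at B3LYP-D3(BJ)/def2-SVP in the gas phase for the 2-chlorophenyl member, 40.3 kcal/mol, is higher than that for the 3-furyl member, 32.6 kcal/mol.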